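`Cc1[cH:1]/[c:8]1=[N:6]\[C:4](C)=O>>C/C(=[CH:1]/[C:4](C)=O)[C:8]#[N:6]` Which has come furthest at the transition state: the ring bond between the hydrogen-bearing ring carbon and the ring carbon that holds the exocyclic nitrogen, the bond from that nitrogen to the acetyl carbon, or the new bond from the acetyl carbon to the hydrogen-bearing ring carbon? The reactant is a three-membered carbon ring with a methyl group, a ring hydrogen and an exocyclic double bond to a nitrogen that bears an acetyl group; the product is an open enone with a cyano group. C4-C1 forms, while C4-N6 and C1-C8 break.

Bond by bond, the Wiberg order (IAO basis, at B3LYP-D3(BJ)/def2-SVP) at the reactant end of the path, then at the transition state, then at the product end: C4-C1 0.01, 0.23, 1.04; C4-N6 1.07, 0.49, 0.00; C1-C8 1.11, 0.23, 0.01; C8-N6 1.61, 2.28, 2.83. Of the ring bond, the amide bond and the new bond to the acetyl carbon, at the transition state C1-C8, which breaks, has gone through 80% of its change in bond order, the most among the bonds that form or break, and C4-C1, which forms, through 22%, the least. C4-N6 makes up 61% of the stretching of the three forming and breaking bonds in the transition state's imaginary mode (536i cm-1): the largest share.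

Again reactant end, transition state, product end of the path: the labelled atoms' IAO charges, at B3LYP-D3(BJ)/def2-SVP, in e: C4 0.45, 0.49, 0.37; N6 -0.43, -0.30, -0.21; C8 0.22, 0.27, 0.12; C1 -0.12, -0.35, -0.15. C1 is the ring carbon that bears the hydrogen, next to the methyl-bearing ring carbon, and C1 is more negative at the transition state than at either end of the path: by 0.23 e than at the reactant end, by 0.20 e than at the product end. N6 is the exocyclic nitrogen between the ring and the acetyl group, the nitrogen of the cyano group in the product, and on the way to the transition state N6 has become more positive by 0.13 e: the largest such shift among the labelled atoms. Reactant end of the path, transition state, product end: in that order, the sum of the Wiberg orders of the changing bonds that end at one atom: C1 (C4-C1 and C1-C8): 1.12, 0.46, 1.05, the transition state's the lowest of the three; N6 (C4-N6 and C8-N6): 2.68, 2.77, 2.83, the transition state's neither the lowest nor the highest of the three by as much as 0.10. Where a labelled atom with two or more changing bonds is more negative at the transition state than at either end of the path, the sum of these bonds' orders is lowest at the transition state, by 0.10 or more against both ends, in 95 of every 100 such atoms in the steps computed for this set as this one was, neither lowest nor highest by that much in 5, and highest in 0; C1 belongs to the 95 with the lowest sum at the transition state. For the passage of the acetyl group from N6 to C1 through a ring of four reacting atoms, the calculation gives a barrier in electronic energy above the minimum at the reactant end of the path at ωB97M-V/def2-TZVP//B3LYP-D3(BJ)/def2-SVP in the gas phase that comes to 58.9 kcal/mol.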